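Student: Which way round does `C#CCl` add to `C=[N+](C)[N-]C(=O)CC`?

Tutor: Start with what sits on the reacting atoms. In `CCC(=O)[N-:8][N+:2](C)=[CH2:5]`, C5 is a methylene end, joined by a double bond to N2, which carries a methyl group and the formal positive charge. Next to N2 stands N8, with the formal negative charge and a propanoyl group on it. In `Cl[C:3]#[CH:4]`, the two carbons of the triple bond differ: C3 bears the chlorine and C4 bears a hydrogen.

C5 and N8 each take one of those two carbons, and there are two ways to match them. On the substituted carbon at carbon path, C5-C3 and N8-C4 form, giving `CCC(=O)[N:8]1[CH:4]=[C:3](Cl)[CH2:5][N:2]1C`. The carbon with the chlorine ends up bonded to carbon. On the substituted carbon at nitrogen path, C5-C4 and N8-C3 form, giving `CCC(=O)[N:8]1[C:3](Cl)=[CH:4][CH2:5][N:2]1C`. Here the carbon with the chlorine ends up bonded to nitrogen. Both products hold a five-membered ring. In both, C5-N2 drops to a single bond, and the triple bond between C3 and C4 becomes a double bond.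

That leaves three open questions. How far have the new bonds come at each transition state? How high is each barrier? And what sets the two transition states apart?

Take the bonds, and note the measures we will use: the charges are IAO charges and the bond orders are of Wiberg's kind, in the IAO basis, at B3LYP-D3(BJ)/def2-SVP. Consider the path that joins C5 to C3: C5-C3 stands at 26% of its change in bond order at the transition state of the substituted carbon at carbon path, and N8-C4 stands at 19% of its change in bond order. Now the path that joins C5 to C4: C5-C4 stands at 31% of its change in bond order at the transition state of the substituted carbon at nitrogen path, and N8-C3 stands at 16% of its change in bond order.

Next come the heights. Keep one convention in mind: what follows is electronic energy at ωB97M-V/def2-TZVP on geometries from B3LYP-D3(BJ)/def2-SVP in the gas phase wherever nothing else is named, with each barrier counted from the separated molecules. Both paths start from the same two molecules, and for their barriers the calculation finds that going from the substituted carbon at carbon path to the substituted carbon at nitrogen path lowers the barrier in electronic energy above the separated molecules at ωB97M-V/def2-TZVP//B3LYP-D3(BJ)/def2-SVP in the gas phase by 2.3 kcal/mol, from 12.8 kcal/mol to 10.5 kcal/mol. The substituted carbon at nitrogen path is favoured over the substituted carbon at carbon path, of the paths computed.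

Where do the two transition states stand on the way from reactants to product? The transition state is early in both paths.

What about the charges? Begin at the methylene end: the charge on C5 at the transition state of the substituted carbon at carbon path, -0.16 e, and that at the transition state of the substituted carbon at nitrogen path, -0.17 e, are about the same. At the nitrogen with the propanoyl group, the charge on N8 at the transition state of the substituted carbon at nitrogen path, -0.34 e, is more negative than that at the transition state of the substituted carbon at carbon path, -0.31 e. The two carbons from the triple bond come next. The path that joins C5 to C3 shows a charge of -0.16 e on C3 at the transition state of the substituted carbon at carbon path and a charge of -0.19 e on C4. The path that joins C5 to C4 shows a charge of -0.26 e on C4 at the transition state of the substituted carbon at nitrogen path and a charge of -0.11 e on C3.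

And the two products themselves? The reaction energy in electronic energy between the separate, relaxed molecules of the two sides at ωB97M-V/def2-TZVP//B3LYP-D3(BJ)/def2-SVP in the gas phase on the substituted carbon at carbon path, -68.5 kcal/mol, is lower than that on the substituted carbon at nitrogen path, -65.7 kcal/mol.

Finally, look at the barriers once more, on the geometries' own terms: the barrier in electronic energy above the separated molecules at B3LYP-D3(BJ)/def2-SVP in the gas phase on the substituted carbon at nitrogen path, 5.8 kcal/mol, is lower than that on the substituted carbon at carbon path, 8.1 kcal/mol.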